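Look first at what sits on the reacting atoms in `C[N:1]=[N+:8]=[N-:4].CC(=O)OCC[C:6]#[CH:2]>>CC(=O)OCC[c:6]1[n:1](C)[n:8][n:4][cH:2]1`. In the azide, N1 carries a methyl group, N8 is the middle nitrogen with the formal plus charge, and N4 is the bare end with the formal minus charge. In the alkyne, C2 is the terminal carbon and carries only its hydrogen. C6 is the inner carbon and carries a two-carbon chain that ends in the oxygen of an ester group. Two new bonds, N1-C6 and N4-C2, close a five-membered ring in the product, where the methyl-bearing nitrogen stands next to the chain-bearing carbon.

The step drawn here, read from left to right, is a 1,3-dipolar cycloaddition of an azide to an alkyne.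

From these structures one would expect a slow addition. The azide would have to bend out of its straight line, and the alkyne would have to give up some of its triple-bond character. Neither partner should carry a group that narrows the gap between the frontier orbitals. The forecaster reasoned that the distant ester group would exert only a weak pull on C6. The forecaster thought that the methyl on N1 would add a small cost beside the chain. For the overall change, the forecaster reasoned that one carbon-carbon pi bond and one nitrogen-nitrogen pi bond would give way to two strong carbon-nitrogen sigma bonds. The finished triazole ring should add further stabilisation.

To put numbers on this, here the level is ωB97M-V/def2-TZVP//B3LYP-D3(BJ)/def2-SVP in the gas phase, energies are told in electronic energy and a barrier is measured from the separated molecules, save where something else is named. The calculation gives a barrier of 17.6 kcal/mol in electronic energy above the separated molecules at ωB97M-V/def2-TZVP//B3LYP-D3(BJ)/def2-SVP in the gas phase. Concerning the climb, the blind forecast of 27.0 kcal/mol for the barrier in electronic energy above the separated molecules at ωB97M-V/def2-TZVP//B3LYP-D3(BJ)/def2-SVP in the gas phase came out 9.4 kcal/mol too high.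

The two partners can also sit together as a complex, a second starting point. That start gives a barrier of 23.2 kcal/mol in electronic energy above the complex of the two partners at ωB97M-V/def2-TZVP//B3LYP-D3(BJ)/def2-SVP in the gas phase. The gap between the two zeros can also be read at the level that made the geometries. Counted from the complex of the two partners the barrier in electronic energy at B3LYP-D3(BJ)/def2-SVP in the gas phase is 8.4 kcal/mol higher than counted from the separated molecules. One caution: in a basis of this size each partner borrows the other's basis functions once the two are close, which lowers the complex and the transition state by a few kcal/mol against the separated molecules (basis-set superposition).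

Now for other levels on the very same geometries. With the saddle point and the minima on both sides kept as optimised at B3LYP-D3(BJ)/def2-SVP, the barrier in electronic energy above the separated molecules in the gas phase comes to 10.8 kcal/mol at B3LYP-D3(BJ)/def2-SVP, 10.0 kcal/mol at B3LYP-D3(BJ)/6-31G(d), 17.2 kcal/mol at M06-2X/6-311+G(d,p), 10.7 kcal/mol at PBE0-D3(BJ)/def2-SVP and 17.6 kcal/mol at ωB97M-V/def2-TZVP. Three of these levels can be set in turn against the level of the geometries. Taking the first, with B3LYP-D3(BJ)/def2-SVP as the reference, B3LYP-D3(BJ)/6-31G(d)//B3LYP-D3(BJ)/def2-SVP moves the barrier, counted from the separated molecules, by no more than 0.8 kcal/mol, in electronic energy in the gas phase: the two values count as about the same. For the second, with B3LYP-D3(BJ)/def2-SVP as the reference, PBE0-D3(BJ)/def2-SVP//B3LYP-D3(BJ)/def2-SVP moves the barrier, counted from the separated molecules, by no more than 0.1 kcal/mol, in electronic energy in the gas phase: the two values count as about the same. And for the third, with B3LYP-D3(BJ)/def2-SVP as the reference, M06-2X/6-311+G(d,p)//B3LYP-D3(BJ)/def2-SVP gives a barrier, counted from the separated molecules, that is 6.4 kcal/mol higher, in electronic energy in the gas phase.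

That leaves the place where the step leads. The path ends on a reaction energy that comes to -70.8 kcal/mol in electronic energy between the minima at the two ends of the path at ωB97M-V/def2-TZVP//B3LYP-D3(BJ)/def2-SVP in the gas phase. A second reading is a reaction energy that comes to -68.5 kcal/mol in electronic energy between the minima at the two ends of the path at B3LYP-D3(BJ)/def2-SVP in the gas phase. The two sides have a reaction energy that comes to -76.5 kcal/mol in electronic energy between the separate, relaxed molecules of the two sides at ωB97M-V/def2-TZVP//B3LYP-D3(BJ)/def2-SVP in the gas phase. The blind forecast of -60.0 kcal/mol for the reaction energy in electronic energy between the separate, relaxed molecules of the two sides at ωB97M-V/def2-TZVP//B3LYP-D3(BJ)/def2-SVP in the gas phase came out 16.5 kcal/mol too high.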